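What happens to the ring in `CC(=O)OCc1cccc(-[n:4]2[n:3][c:8](C)[o:9][c:6]2=O)c1>>CC(=O)OCc1cccc([N-:4][N+:3]#[C:8]C)c1.O=[C:6]=[O:9]`, and how high is the barrier of that step?

Start with the atoms of the ring as drawn and what sits on each of them. N4 carries the benzene ring, and that benzene ring holds, meta to N4, a methylene group tied to the oxygen of an acetate ester. C8 carries a methyl group. C6 carries a carbonyl oxygen outside the ring. N3 and O9 carry no substituent: N3 is bonded to N4 and C8, and O9 is bonded to C8 and C6. Walking round, the ring runs N4, N3, C8, O9, C6 and back to N4, so it has five atoms, three of them nitrogen or oxygen. The ester group stands apart from all this: none of its bonds is among those that change.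

Now read the other side of the arrow. C6 and O9 have left as carbon dioxide, with C6 holding both O9 and its carbonyl oxygen. What remains is an open chain, a nitrile imine: the methyl group on C8, C8 bound to N3, N3 bound to N4, and N4 on the benzene ring. As drawn, N3 bears a formal plus charge and N4 a formal minus charge, and the chain as a whole is neutral.

So two ring bonds must break, C8-O9 and N4-C6. These are the two links that tie the C6-O9 unit to the rest of the ring. C6-O9 rises to a double bond in carbon dioxide, and C8-N3 rises to a triple bond in the chain. The question left is the height of the barrier for this step.

Energies are electronic, at B3LYP-D3(BJ)/def2-SVP; the barrier is counted from the minimum at the reactant end of the path; each number in a solvent rests on single points at the gas-phase geometries and is set against the gas phase; 0.5 kcal/mol or less counts as about the same. The calculation gives this loss of carbon dioxide a barrier of 53.3 kcal/mol in the gas phase. With the conductor-like model, acetonitrile lowers the barrier by 4.3 kcal/mol; toluene lowers it by 2.2 kcal/mol. With SMD, acetonitrile lowers the barrier by 4.0 kcal/mol; toluene lowers it by 1.9 kcal/mol. Which of the two continuum models is used, the conductor-like one or SMD, moves the barrier by no more than 0.5 kcal/mol for either solvent. By charge is meant the IAO charge. The labelled atoms are the five ring atoms as drawn, N3, N4, C6, C8 and O9, and at them C8-O9 and N4-C6 break, C8-N3 rises to a triple bond and C6-O9 rises to a double bond. The labelled atoms bear about as much charge, whatever its sign, at the transition state as at the reactant end of the path. In every 100 steps computed alike whose labelled atoms bear about as much charge, signs aside, at the transition state, acetonitrile in the conductor-like model lowers the barrier in 46, raises it in 18 and leaves it about the same in 36: this step belongs to the 46 with the lower barrier; in SMD acetonitrile lowers this step's barrier.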